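`CC(=O)[N-:8]/[N+:3](C)=[N:4]/C.c1coc([C:7]#[CH:6])n1>>CC(=O)[N:8]1[N:3](C)[N:4](C)[C:7](c2ncco2)=[CH:6]1`

`C/[N:4]=[N+:3](\C)[N-:8]C(=O)C(F)(F)F.c1coc([C:7]#[CH:6])n1>>C[N:4]1[N:3](C)[N:8](C(=O)C(F)(F)F)[CH:6]=[C:7]1c1ncco1`

The pair shown is made of two reactions of a single class: from left to right as drawn, a 1,3-dipolar cycloaddition of an azimine to an alkyne each time.

The single change between the two: the acetyl member has an acetyl group on N8, and the trifluoroacetyl member has a trifluoroacetyl group there, with three fluorines in place of the three hydrogens on the methyl end of the acyl group. Left-hand side of each: two molecules. One is the azimine, a chain of N8, N3 and N4, with a methyl on N3, a methyl on N4, a formal plus charge on N3 and a formal minus charge on N8. The other is the terminal alkyne, the same in both members: C6 carries the hydrogen, and C7 carries an oxazole ring, attached through the ring carbon between its nitrogen and oxygen. Right-hand side of each: one molecule, with a new ring of five atoms (N8, N3, N4, C7, C6) and no formal charges.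

New bonds on the right, in both members: N4-C7 and N8-C6. As drawn, no bond is gone. N4-N3 is drawn double on the left and single on the right. C7-C6 is drawn triple on the left and double on the right.

The changed group sits on N8 on both sides, bonded through its carbonyl carbon. On the left N8 is the charged end of the chain; on the right it is a ring atom and one end of the new N8-C6 bond. So the group is on an atom whose bonds change, and the fluorines of the trifluoroacetyl member stand on the carbon next to that carbonyl carbon, two carbons out from N8.

A reaction energy is, for both members, the difference between the separate, relaxed molecules of the two sides, left-hand side subtracted from right-hand side; a difference of 1.0 kcal/mol or less is too close to call; above that, the lower reaction energy is the more negative or less positive one; only the kind of energy changes; level and medium stay B3LYP-D3(BJ)/def2-SVP and the gas phase; reactants and products keep the structures optimised at B3LYP-D3(BJ)/def2-SVP, where their harmonic frequencies are computed as well; in the free energies the temperature is 298.15 K and each molecule is an ideal gas at 1 atm; a product that is one molecule has less free motion than the two reactants had, and only the free energy counts that loss of entropy. In electronic energy, -72.1 kcal/mol is computed as the reaction energy of the acetyl member, -69.5 kcal/mol as that of the trifluoroacetyl member: a difference of 2.6 kcal/mol, and the acetyl member lies lower. The acetyl member has a reaction energy of -53.9 kcal/mol in free energy, the trifluoroacetyl member one of -50.7 kcal/mol: the acetyl member is lower in reaction energy by 3.2 kcal/mol. The trifluoroacetyl member's reaction energy less the acetyl member's equals the energy of an exchange on paper, in which the trifluoroacetyl member's reaction runs forwards and the acetyl member's backwards. Between electronic energy and free energy the shifts in reaction energy are +18.2 kcal/mol for the acetyl member, +18.8 kcal/mol for the trifluoroacetyl member; with its sign, the difference is +2.6 kcal/mol before and +3.2 kcal/mol after the change, 0.6 kcal/mol apart. For this class the count runs over 570 pairs, which draw on 377 reactions: by size, reaction energies shift by 17.1 kcal/mol in the median and differences change by 0.7 kcal/mol; eight in ten differences change by no more than 1.3 kcal/mol; 447 pairs can be ranked in electronic energy, and in free energy the ranking is unchanged in 418, reversed in 1 and lost, as too close, in 28; this pair was itself counted. On a further pair from this class, the difference in electronic energy serves as the estimate in free energy, to within 1.3 kcal/mol eight times out of ten; in 418 of the 447 ranked pairs the lower member stays the same; single reaction energies are shifted at least twice as much, 17.1 kcal/mol against 0.7 kcal/mol in the median; the accuracy of the harmonic treatment is not what these counts test. This pair: a change of 0.6 kcal/mol in the difference, within the 1.3 kcal/mol that covers eight pairs in ten; the acetyl member stays the lower member, in electronic energy and in free energy.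

How often such an estimate holds was counted on some computed cases of the class; for further cases it may hold less often.

With the geometries unchanged, a better level, ωB97M-V/def2-TZVP, gives electronic reaction energies of -69.7 kcal/mol for the acetyl member and -66.2 kcal/mol for the trifluoroacetyl member.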